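Question: for the rearrangement `[H]/N=[C:5](/C)[NH:1][C:7](CC)=[C:2]=C>>[H]/N=[C:5](/C)[C:2](=C)/[C:7](CC)=[N:1]/[H]`, what does a reader of the bare structures forecast for the saddle point and its height, and what does the calculation give?

The forecaster reasoned that the migrating carbon C5 is shared by both changing bonds. It reasoned that N1 and C2 are tied through C7, so that the transition state should be a ring of four atoms. Such a ring was thought to be costly for a migration of this kind. The forecaster argued that the exocyclic imine nitrogen on C5 could relay electron density, so that bond making and bond breaking at C5 would use different orbitals. It reasoned that the central allene carbon would take up the incoming group through its two perpendicular pi systems. The ethyl and methyl groups were thought to be spectators. The forecaster judged that the small ring would keep the barrier high in spite of these helps. Both partial bonds were expected to be long at the saddle point, and the forming one was expected to be the longer of the two. The forecaster thought that a release of energy would pull the saddle point toward the reactant side, while the tight ring would demand progress in both bonds. The forecaster concluded that the transition state would be central.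

Now the structures themselves. In the reactant `[H]/N=[C:5](/C)[NH:1][C:7](CC)=[C:2]=C` the nitrogen N1 joins the amidine carbon C5 to C7, and C7 is one end of an allene whose middle carbon is C2. In the product `[H]/N=[C:5](/C)[C:2](=C)/[C:7](CC)=[N:1]/[H]` C5 sits on C2. Between the two pictures C2-C5 forms and C5-N1 breaks. C7-N1 rises to a double bond, and C7-C2 drops to a single bond. The four reacting atoms C5, N1, C7 and C2 form the ring of the transition state.

The geometry of that ring comes next: the calculation gives lengths of 1.86 Å for C2-C5 and 1.57 Å for C5-N1 at the transition state. A word on the bookkeeping of electrons: the charges are IAO charges and the bond orders are of Wiberg's kind, in the IAO basis, at B3LYP-D3(BJ)/def2-SVP on the data set's geometries. In these terms the calculation gives a bond order of 0.56 for C2-C5 at the transition state and a bond order of 0.77 for C5-N1. The two bonds of the ring that stay drawn show a bond order of 1.48 for C7-N1 and a bond order of 1.28 for C7-C2. On how far each changing bond has come: C2-C5 has made 58% of its change in bond order, and C5-N1 has made 28% of its change in bond order. On the pair as a whole: the two forming and breaking bonds have made 43% of their change in bond order on average. The calculation also gives a synchronicity of 0.65 at the transition state. The migrating carbon and its two partners carry a charge of 0.26 e on C5 at the transition state, a charge of -0.26 e on N1 and a charge of -0.13 e on C2.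

The remaining question is the height of the saddle point. On the convention: barriers are counted from the reactant as the data set optimised it on its own; unless something else is named they are given in electronic energy, in the gas phase, at B3LYP-D3/TZVP. The RGD1 data set reports no path followed from this saddle point at a DFT level; it assigned the saddle point to this reaction with a trained classifier; the energies, at B3LYP-D3/TZVP, are the set's own, and the bond orders and charges are ours, at B3LYP-D3(BJ)/def2-SVP on the set's geometries. The calculation gives a barrier of 50.7 kcal/mol in electronic energy at B3LYP-D3/TZVP in the gas phase (above the reactant as the data set optimised it on its own). For the balance of the two sides it gives a reaction energy in electronic energy at B3LYP-D3/TZVP in the gas phase (between the molecules of the two sides, each as the data set optimised it on its own) that comes to -9.8 kcal/mol. For the way back it gives a 60.5 kcal/mol reverse barrier in electronic energy at B3LYP-D3/TZVP in the gas phase (above the product as the data set optimised it on its own).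

The verdicts, item by item. On the barrier: the blind forecast of 33.0 kcal/mol for the barrier in electronic energy at B3LYP-D3/TZVP in the gas phase (above the reactant as the data set optimised it on its own) came out 17.7 kcal/mol too low. On the forming bond: the blind forecast of 2.05 Å for C2-C5 at the transition state came out 0.19 Å too long. On the breaking bond: the forecast of 1.90 Å for C5-N1 came out 0.33 Å too long. On the position of the saddle point: the blind forecast that the transition state would be central holds: this is a central transition state.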